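The forecaster thought of the aldehyde at once and judged it poorly suited to react.

The drawing it saw is this: `Br[C:4]([CH:1]=[CH2:2])=[CH2:7].Clc1cccc(C[CH:8]=[O:6])c1>>Clc1cccc(C[C@@H:8]2[CH2:7][C:4](Br)=[CH:1][CH2:2][O:6]2)c1`. On the left stands a four-carbon chain, C7, C4, C1 and C2 in a row, with the bromine on C4. Beside it stands an aldehyde whose carbonyl is C8 and O6, and a methylene group joins C8 to a chlorinated benzene ring. On the right the two have become one molecule with a new six-membered ring, made of O6, C8, C7, C4, C1 and C2. The bromine has stayed on C4, and C8 now carries the chlorinated arm. Two bonds form, C7-C8 and C2-O6. C8-O6 drops to a single bond, as do C7-C4 and C1-C2, while C4-C1 rises to a double bond.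

As drawn, from left to right, this step is a hetero-Diels-Alder reaction of a diene with a heterodienophile.

Partner A is `[CH2:2]=[CH:1][C:4](=[CH2:7])Br`, which bears C1, C2, C4 and C7, and partner B is `[O:6]=[CH:8]Cc1cccc(Cl)c1`, which bears O6 and C8.

How high should the barrier be? The forecaster reasoned that the carbonyl had no conjugating group to activate it. It expected the poor reactivity of the aldehyde to fix the height of the climb.

How long should the two forming bonds be at the transition state? The forecaster expected C7-C8 to be the tighter contact, since attack of C7 on C8 would polarise the carbonyl. C2-O6 should stay the looser contact, with O6 still largely carbonyl-like.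

Where should the transition state lie along the path? The forecaster reasoned that the energy released would be limited and that much bond reorganisation would be needed. It concluded that the transition state should sit midway between the two ends.

Now to the calculation. Here the level is ωB97M-V/def2-TZVP//B3LYP-D3(BJ)/def2-SVP in the gas phase, energies are told in electronic energy and a barrier is measured from the separated molecules, save where something else is named.

Which filled orbital lies closest to which empty one? The calculation places the HOMO of partner A at -6.8 eV at B3LYP-D3(BJ)/def2-SVP, and beside it the LUMO of partner A at -1.3 eV at B3LYP-D3(BJ)/def2-SVP. Partner B has the HOMO of partner B at -6.7 eV at B3LYP-D3(BJ)/def2-SVP, and with it the LUMO of partner B at -0.9 eV at B3LYP-D3(BJ)/def2-SVP. The gap from the HOMO of partner B to the LUMO of partner A at B3LYP-D3(BJ)/def2-SVP, 5.5 eV, is smaller than the gap from the HOMO of partner A to the LUMO of partner B at B3LYP-D3(BJ)/def2-SVP, 5.8 eV.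

How high is the climb, and what is it made of? A first figure is a barrier of 17.1 kcal/mol above the separated molecules, in electronic energy at B3LYP-D3(BJ)/def2-SVP in the gas phase. This figure can be split into the cost of bending each partner and the attraction between them. The 25.6 kcal/mol of electronic energy to distort partner A, the 14.4 kcal/mol of electronic energy to distort partner B and the electronic interaction energy of -22.9 kcal/mol between them add up to the barrier of 17.1 kcal/mol in electronic energy above the separated molecules at B3LYP-D3(BJ)/def2-SVP in the gas phase. The electronic distortion energy of partner A at B3LYP-D3(BJ)/def2-SVP in the gas phase, 25.6 kcal/mol, is larger than that of partner B, 14.4 kcal/mol.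

The figure that settles the height is a barrier of 23.5 kcal/mol above the separated molecules, in electronic energy at ωB97M-V/def2-TZVP//B3LYP-D3(BJ)/def2-SVP in the gas phase. The blind forecast of 31.0 kcal/mol for the barrier in electronic energy above the separated molecules at ωB97M-V/def2-TZVP//B3LYP-D3(BJ)/def2-SVP in the gas phase lies 7.5 kcal/mol over the calculated value.

What does the transition state look like? The reacting atoms form a ring of six atoms there, on an exo path. At the carbon end of this ring, the optimised structure has a C7-C8 distance of 2.03 Å at the transition state, set beside a C7-C8 distance of 1.53 Å at the product end of the path. The blind forecast of 2.05 Å for C7-C8 at the transition state is 0.02 Å longer than the calculated value and counts as a hit.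

At the oxygen end, the structure has a C2-O6 distance of 2.07 Å, set beside a C2-O6 distance of 1.41 Å at the product end of the path. The blind forecast of 2.30 Å for C2-O6 at the transition state is 0.23 Å longer than the calculated value.

What motion carries the system across this point? The saddle point has a single imaginary frequency of 554i cm-1. In that motion, of the stretching of the two forming bonds in the imaginary mode, C7-C8 makes up 67%.

How far have the bonds come at the transition state? By bond order is meant the Wiberg bond order in the IAO basis, by charge the IAO charge, at B3LYP-D3(BJ)/def2-SVP. The two forming bonds show C7-C8 with a bond order of 0.47 at the transition state and C2-O6 with a bond order of 0.33. Along the carbon chain stand C4-C1 with a bond order of 1.38, C7-C4 with a bond order of 1.40 and C1-C2 with a bond order of 1.49. The old carbonyl shows C8-O6 with a bond order of 1.45. C7-C8 stands at 48% of its change in bond order, and C2-O6 stands at 34% of its change in bond order. The two forming bonds have made 41% of their change in bond order on average. The blind forecast that the transition state would be central holds: the transition state is central.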